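Two molecules, `[S-:1][N+:8]#[C:3]c1ccccc1` and `[CH:9]#[C:6]Cl`, can join in two ways, and the fork lies in which alkyne carbon goes to which end of the sulfur-bearing molecule. That molecule is a chain of three atoms, S1, N8 and C3, with a phenyl ring on C3, a formal negative charge on S1 and a formal positive charge on N8. The alkyne has two different ends: C6 carries the chlorine atom and C9 carries the hydrogen atom. S1 and C3, the two ends of the chain, each take one alkyne carbon. Each product holds a five-membered ring of one sulfur, one nitrogen and three carbons, with a phenyl ring and a chlorine atom on it. In both drawings no pair of atoms comes apart: the carbon-nitrogen triple bond and the carbon-carbon triple bond of the starting structures each end as a bond inside the ring.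

On the substituted carbon at sulfur path, drawn as `c1ccc([C:3]#[N+:8][S-:1])cc1.Cl[C:6]#[CH:9]>>Cl[c:6]1[s:1][n:8][c:3](-c2ccccc2)[cH:9]1`, C3-C9 forms and S1-C6 forms, giving `Cl[c:6]1[cH:9][c:3](-c2ccccc2)[n:8][s:1]1`. The chlorine atom then stands on a ring carbon bonded to sulfur, and the hydrogen atom on the ring carbon bonded to C3. On the substituted carbon at carbon path, drawn as `c1ccc([C:3]#[N+:8][S-:1])cc1.Cl[C:6]#[CH:9]>>Cl[c:6]1[c:3](-c2ccccc2)[n:8][s:1][cH:9]1`, C3-C6 forms and S1-C9 forms, giving `Cl[c:6]1[cH:9][s:1][n:8][c:3]1-c1ccccc1`. Here the chlorine atom stands on a ring carbon bonded to C3, and the hydrogen atom on the ring carbon bonded to sulfur.

By bond order is meant the Wiberg bond order in the IAO basis, at B3LYP-D3(BJ)/def2-SVP, and the progress of each new bond is read from it. How far have the two new bonds come at each transition state? Do the two new bonds of a path keep pace, or does one of them run ahead? How high is each barrier, and do the two orientations differ in it at all?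

Take the substituted carbon at sulfur path. Here C3-C9 joins the phenyl-bearing carbon to the hydrogen-bearing alkyne carbon, while S1-C6 joins sulfur to the chlorine-bearing carbon. The calculation locates a transition state with lengths of 2.32 Å for C3-C9 and 2.76 Å for S1-C6 at the transition state of the substituted carbon at sulfur path. The two forming bonds have made 18% of their change in bond order on average.

Now the substituted carbon at carbon path. The pairing is swapped: C3-C6 ties the phenyl-bearing carbon to the chlorine-bearing carbon, and S1-C9 ties sulfur to the hydrogen-bearing carbon. Its optimised transition state has lengths of 2.37 Å for C3-C6 and 2.66 Å for S1-C9 at the transition state of the substituted carbon at carbon path. The two forming bonds have made 19% of their change in bond order on average.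

With both transition states in hand, the next question is their height. What follows is electronic energy at ωB97M-V/def2-TZVP on geometries from B3LYP-D3(BJ)/def2-SVP in the gas phase, with each barrier counted from the separated molecules, wherever nothing else is named. The barrier in electronic energy above the separated molecules at ωB97M-V/def2-TZVP//B3LYP-D3(BJ)/def2-SVP in the gas phase on the substituted carbon at sulfur path, 12.3 kcal/mol, and that on the substituted carbon at carbon path, 12.4 kcal/mol, are about the same. How far apart do the two barriers stand? In the calculation, the barrier in electronic energy above the separated molecules at ωB97M-V/def2-TZVP//B3LYP-D3(BJ)/def2-SVP in the gas phase of the substituted carbon at carbon path and that of the substituted carbon at sulfur path lie 0.1 kcal/mol apart, which counts as about the same. For a verdict between the two orientations, the substituted carbon at sulfur path and the substituted carbon at carbon path lie too close to name a winner.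

What do the two rings give at the end of each path? The reaction energy in electronic energy between the separate, relaxed molecules of the two sides at ωB97M-V/def2-TZVP//B3LYP-D3(BJ)/def2-SVP in the gas phase on the substituted carbon at sulfur path, -90.4 kcal/mol, and that on the substituted carbon at carbon path, -90.2 kcal/mol, are about the same.

What sets the two transition states apart? One question concerns balance: each ring closure makes two new bonds, and their progress can be equal or unequal. As to synchronicity, the synchronicity at the transition state of the substituted carbon at carbon path, 0.91, is smaller than that at the transition state of the substituted carbon at sulfur path, 0.99. Bond by bond, at the transition state of the substituted carbon at sulfur path, C3-C9 and S1-C6 are about equally far along, and S1-C9 and C3-C6 are about equally far along at the transition state of the substituted carbon at carbon path. Where does each transition state stand on its path? The transition state is early in both paths.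

A second pair of barriers comes from the method that supplied the geometries. The barrier in electronic energy above the separated molecules at B3LYP-D3(BJ)/def2-SVP in the gas phase on the substituted carbon at sulfur path, 8.6 kcal/mol, and that on the substituted carbon at carbon path, 8.6 kcal/mol, are about the same.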